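`CC(C)[C:4]1=[CH:7][C@:2]2(C)[N:6]=[N:1][C@H:9]1[N:3]=[N:5]2>>CC(C)[c:4]1[cH:9][n:1][n:6][c:2](C)[cH:7]1.[N:3]#[N:5]`

`CC(C)(C)[C:4]1=[CH:7][C@:2]2(C)[N:6]=[N:1][C@H:9]1[N:3]=[N:5]2>>CC(C)(C)[c:4]1[cH:9][n:1][n:6][c:2](C)[cH:7]1.[N:3]#[N:5]`

The pair shown is made of two reactions of a single class: each time, from left to right as drawn, a retro-Diels-Alder loss of dinitrogen from the bicyclic adduct of an azine and an alkyne.

Same in both the isopropyl member and the tert-butyl member: the left-hand side is one bicyclic molecule, with C2 (carrying a methyl group) and C9 (carrying a hydrogen) as bridgeheads, linked by three two-atom bridges: C7 and C4, N6 and N1, N5 and N3. The right-hand side is two molecules: a six-membered ring of C4, C9, N1, N6, C2 and C7, and dinitrogen made of N3 and N5. Gone on the right: C2-N5 and N3-C9. No pair of atoms is bonded on the right that was unbonded on the left. N5-N3, drawn double on the left, is a triple bond on the right. C2-N6, C2-C7, C9-N1 and C9-C4, drawn single on the left, gain double-bond character as ring bonds. N1-N6 and C4-C7, drawn double on the left, are ring bonds on the right. The one change between members is the group on C4: isopropyl in the isopropyl member, tert-butyl in the tert-butyl member. On the left, C4 is one end of C9-C4, next to C9, where N3-C9 breaks, and two bonds from C2, where C2-N5 breaks. On the right the group is on C4, in the ring between C9 and C7.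

The level B3LYP-D3(BJ)/def2-SVP and the gas phase are common to the four reaction energies; a difference of 1.0 kcal/mol or less is too close to call; above that, the lower reaction energy is the more negative or less positive one; either member's reaction energy is a difference between the separate, relaxed molecules of the two sides: right-hand side less left-hand side; the four numbers rest on the structures optimised at B3LYP-D3(BJ)/def2-SVP, on which the harmonic frequencies are computed at the same level; zero-point correction means adding, for each molecule, the energy that its harmonic vibrations keep at absolute zero.

In electronic energy the isopropyl member shows a reaction energy of -58.6 kcal/mol, the tert-butyl member one of -57.7 kcal/mol: too close to call, the difference being 0.9 kcal/mol.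

The isopropyl member's reaction energy in the zero-point-corrected energy amounts to -61.1 kcal/mol, the tert-butyl member's to -59.9 kcal/mol: a difference of 1.2 kcal/mol, and the isopropyl member lies lower.

On paper, the tert-butyl member's reaction forwards and the isopropyl member's backwards add up to an exchange, whose energy is the tert-butyl member's reaction energy less the isopropyl member's.

On going from electronic energy to the zero-point-corrected energy the reaction energy of the isopropyl member shifts by -2.5 kcal/mol, the one of the tert-butyl member by -2.2 kcal/mol; the difference reads +0.9 kcal/mol in electronic energy and +1.2 kcal/mol in the zero-point-corrected energy and so changes by 0.3 kcal/mol.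

For this class the count runs over 48 pairs, which draw on 35 reactions: a pair's difference changes by a median of 0.1 kcal/mol, against 2.4 kcal/mol for a reaction energy alone, both as sizes; in eight pairs out of ten the change is 0.2 kcal/mol or less; a lower member can be named in electronic energy in 26 pairs: in the zero-point-corrected energy the same member is lower in 25, the other in none, and the call is too close in 1; the pairs counted for the class include this pair.

If a pair is a new one of this class, no correction is applied: the difference in electronic energy is taken over in the zero-point-corrected energy, and eight times out of ten that misses by 0.2 kcal/mol or less; the lower member stays the lower in 25 of 26 pairs that can be ranked; for a single reaction energy the median shift is 2.4 kcal/mol: at least twice a difference's 0.1 kcal/mol; the accuracy of the harmonic treatment is not what these counts test.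

Carried over unchanged, this pair's difference would be off by 0.3 kcal/mol, outside the 0.2 kcal/mol allowed; in electronic energy no lower member can be named, while in the zero-point-corrected energy the isopropyl member lies lower.

How often such an estimate holds was counted on some computed cases of the class; for further cases it may hold less often.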